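`CC(C)[C:8]1=[C:5](Cl)[C:2](=[O:1])[C:7](=[O:6])[O:9]1>>CC(C)[C:8]([C:5](Cl)=[C:2]=[O:1])=[O:9].[C-:7]#[O+:6]`

`Clc1ccc([C:8]2=[C:5](Cl)[C:2](=[O:1])[C:7](=[O:6])[O:9]2)cc1>>[O+:6]#[C-:7].Clc1ccc([C:8](=[O:9])[C:5](Cl)=[C:2]=[O:1])cc1`

The pair shown is made of two reactions of a single class: each time, from left to right as drawn, a loss of carbon monoxide from a furan-2,3-dione to an alpha-oxoketene.

Constant across both: one molecule on the left-hand side, a five-membered ring with two adjacent carbonyl groups and one chlorine; two molecules on the right-hand side, an open-chain alpha-oxoketene and carbon monoxide. Labels are identical in the isopropyl member and the 4-chlorophenyl member, and one account of the bonds covers both.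

The ring as drawn: O9 joins C8 and C7, C7 carries O6 and joins C2, C2 carries O1 and joins C5, C5 carries the chlorine and is double-bonded to C8. Two bonds break: O9-C7 and C7-C2. That cuts C7 out of the ring, and C7 with O6 is the carbon monoxide of the right-hand side. C7-O6 rises to a triple bond. O9-C8 rises to a double bond, which makes C8 a ketone carbon. C5-C8 drops to a single bond. C2-C5 rises to a double bond, and C5, C2 and O1 make up the ketene unit. No pair of atoms is bonded on the right-hand side that was unbonded on the left-hand side.

The changed group is the one on C8: isopropyl in the isopropyl member, joined through its central carbon, and 4-chlorophenyl in the 4-chlorophenyl member, joined through the ring carbon para to that ring's chlorine. On the left-hand side it stands on the ring carbon C8, directly on an atom whose bonds change and next to O9, one end of the broken O9-C7. On the right-hand side it stands on the ketone carbon C8, next to C5 of the ketene unit.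

Both reaction energies are defined alike: the difference between the separate, relaxed molecules of the two sides, with the left-hand side subtracted; lower means more negative or less positive, and a lower member is named only where the two differ by more than 1.0 kcal/mol; the four reaction energies are electronic energies, computed for the gas phase; at neither level is a structure relaxed again: reactants and products stand as optimised at B3LYP-D3(BJ)/def2-SVP. The isopropyl member's reaction energy at M06-2X/def2-TZVP amounts to 19.4 kcal/mol, the 4-chlorophenyl member's to 21.8 kcal/mol: the isopropyl member is lower in reaction energy by 2.4 kcal/mol. For the reaction energy at ωB97M-V/def2-TZVP the calculation returns 19.0 kcal/mol for the isopropyl member and 20.4 kcal/mol for the 4-chlorophenyl member; the isopropyl member's reaction energy is the lower of the two, by 1.4 kcal/mol. The 4-chlorophenyl member's reaction energy less the isopropyl member's equals the energy of an exchange on paper, in which the 4-chlorophenyl member's reaction runs forwards and the isopropyl member's backwards. Between M06-2X/def2-TZVP and ωB97M-V/def2-TZVP the shifts in reaction energy are -0.4 kcal/mol for the isopropyl member, -1.4 kcal/mol for the 4-chlorophenyl member; the difference was +2.4 kcal/mol and becomes +1.4 kcal/mol: a change of 1.0 kcal/mol. For 391 counted pairs from 284 reactions of the class, 0.2 kcal/mol is the median size of a difference's change, 0.7 kcal/mol that of a reaction energy's shift; in eight pairs out of ten the change is 0.8 kcal/mol or less; a lower member is named at M06-2X/def2-TZVP in 229 pairs; at ωB97M-V/def2-TZVP that member stays lower in 212, gives way in none, and the call is too close in 17; this pair was itself counted for the class. If a pair is a new one of this class, no correction is applied: the difference at M06-2X/def2-TZVP is taken over at ωB97M-V/def2-TZVP, and eight times out of ten that misses by 0.8 kcal/mol or less; in 212 of the 229 ranked pairs the lower member stays the same; a difference changes by 0.2 kcal/mol in the median, a reaction energy on its own shifts by 0.7 kcal/mol: at least twice as much; agreement between the two settings is counted; the accuracy of either level is a separate matter. Held against that rule, this pair's difference changes by 1.0 kcal/mol, outside the rule's 0.8 kcal/mol; at M06-2X/def2-TZVP as at ωB97M-V/def2-TZVP, the lower reaction energy belongs to the isopropyl member.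

How often such an estimate holds was counted on some computed cases of the class; for further cases it may hold less often.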